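On seeing `c1nc2n[c:9]([Cl:1])c(c(N3CCCC3)n2n1)-c1c(F)cc(F)cc1F.c1[c:4](cccc1)[O-:2]>>c1(cc(cc(c1-c1c(N2CCCC2)n2c(n[c:9]1[O:2][c:4]1ccccc1)ncn2)F)F)F.[Cl-:1]`, the forecaster judged C9 a good electrophile. It reasoned that C9 sat next to a ring nitrogen and that the fused triazole drew electron density away. It thought that negative charge entering the ring could spread onto nitrogen. The forecaster thought that the pyrrolidine nitrogen would push electron density into the ring and lower that electrophilicity somewhat.

The step is an attack by an anion on a halogen-bearing aromatic carbon. The substrate carries Cl1 on C9, and the phenoxide carries its negative charge on O2, which is bonded to C4. The bond C9-O2 forms and the bond C9-Cl1 breaks, and chloride leaves.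

What of the nucleophile? The forecaster judged the phenoxide a fairly weak one. It expected any addition intermediate to be weakly bound, with chloride as a good leaving group. It expected a single dominant transition state with both bonds changing there.

How high should the barrier be? The forecaster pictured contacts between the anion and the ring in the gas phase. It reasoned that these contacts would stabilise the partners and that the barrier should reflect that stabilisation.

What should the two bonds look like at the saddle point? C9-O2 should stand much longer there than in the product. The forecaster reasoned that a weak nucleophile would need considerable loss of chloride before the ring could accept the charge. C9-Cl1 should therefore be clearly stretched at the saddle point.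

Now the energies. The neural network potential OrbMol v2 yielded geometries and energies. The scale is gas-phase electronic energy, from the complex of both partners. For the climb to the saddle point, the computation gives a barrier of 4.3 kcal/mol. The blind forecast of 12.5 kcal/mol for the barrier came out 8.2 kcal/mol too high. Over the whole step, the computed energies show a reaction energy that comes to -31.2 kcal/mol between the minima at either end, the products lying together as one complex. The start is one located arrangement of the partners, in one conformer, which need not be the lowest.

How far have the bonds changed at the transition state? Bond orders (Wiberg) and charges stem from GFN2-xTB. The optimised structure there has a bond order of 0.41 for C9-O2 at the saddle and a bond order of 0.92 for C9-Cl1. It also has a bond order of 1.21 for C4-O2. Between the two partners, the phenoxide has given up electron density at the transition state, and the substrate has taken up electron density at the transition state.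

Now the forming bond. The product shows a C9-O2 separation of 1.34 Å at the path's end. The saddle point has C9-O2 at 1.89 Å in the transition structure. The guess of 1.90 Å for C9-O2 came out 0.01 Å too long.

The leaving chlorine comes next. The reactant has a C9-Cl1 separation of 1.72 Å in the path's first minimum. The computed saddle point has C9-Cl1 of length 1.78 Å at the saddle. The guess of 1.95 Å for C9-Cl1 lay 0.17 Å too long. The potential imitates ωB97M-V in def2-TZVPD. The energy of the saddle point was lowered by three tenths of a kcal/mol, a correction fitted to DFT on similar steps.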